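`CC(C)/[CH:7]=[S+:5]/[O-:4].C[C:9](C)=[CH:8]C(F)F>>CC(C)[C@@H:7]1[S:5][O:4][C@H:8](C(F)F)[C:9]1(C)C`

`CC(C)/[CH:7]=[S+:5]/[O-:4].C[C:9](C)=[CH:8]C=O>>CC(C)[C@@H:7]1[S:5][O:4][C@H:8](C=O)[C:9]1(C)C`

As drawn, from left to right, either reaction is a 1,3-dipolar cycloaddition of a sulfine (a thiocarbonyl oxide) to an alkene.

One group is swapped between the two drawings: the difluoromethyl member carries a difluoromethyl group on C8, and the formyl member carries a formyl group on that carbon. Nothing else in the starting materials differs. Both members use one sulfine, in which C7 bears an isopropyl group and a hydrogen and is double-bonded to S5, which carries a formal positive charge. S5 is also bonded to O4, which carries a formal negative charge. The alkene partner has two methyl groups on C9, and C9 is double-bonded to C8, which bears one hydrogen and the swapped group.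

In both members two bonds form, C7-C9 and O4-C8. No bond breaks in the drawing. C7-S5 drops to a single bond, and C9-C8 drops to a single bond. The swapped group therefore sits directly on a reacting atom, C8, which takes on the new bond to O4. Each product is a saturated five-membered ring running C7, S5, O4, C8, C9 and back to C7. It has no formal charges, and the isopropyl group, the two methyl groups and the swapped group all stay in place on the ring.

One set of geometries, from B3LYP-D3(BJ)/def2-SVP, serves both kinds of energy, and the harmonic frequencies come from there too; the level and the medium stay the same throughout: B3LYP-D3(BJ)/def2-SVP, in the gas phase; gaps of 1.0 kcal/mol or less are left uncalled; the zero of both barriers is the separated molecules; a free energy here means 298.15 K and an ideal gas at 1 atm for every molecule; from two separated molecules a barrier in free energy also counts the free motion that is lost when the two move as one at the saddle point, which the electronic energy leaves out.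

For the difluoromethyl member the barrier in electronic energy is 8.9 kcal/mol, for the formyl member it is 12.5 kcal/mol: the difluoromethyl member has the lower one, by 3.6 kcal/mol.

In free energy one finds a barrier of 25.3 kcal/mol for the difluoromethyl member and of 28.2 kcal/mol for the formyl member; between the two lies a gap of 2.9 kcal/mol, the difluoromethyl member being the lower.

From electronic energy to free energy the difluoromethyl member's barrier moves by +16.4 kcal/mol and the formyl member's by +15.7 kcal/mol; taken as the formyl member's barrier less the difluoromethyl member's, the gap is +3.6 kcal/mol in electronic energy and +2.9 kcal/mol in free energy, a move of 0.7 kcal/mol.

Among 436 counted pairs that 356 reactions of the class form, a barrier's move has a median size of 14.8 kcal/mol, a gap's move one of 0.4 kcal/mol, and eight of ten gaps move by no more than 0.8 kcal/mol; 297 of the pairs have a gap that is called in electronic energy: in free energy the order is kept in 245 of these, turned round in none and too close to call in 52; this pair is among those counted.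

If a further pair of this class is in question, the gap in electronic energy carries over to free energy as it is, within 0.8 kcal/mol in eight cases of ten; a single barrier is another matter: its median move, 14.8 kcal/mol, is at least twice the gap's, 0.4 kcal/mol; how true the harmonic treatment is lies outside these numbers.

With 0.7 kcal/mol, the move of this pair's gap lies within the 0.8 kcal/mol that eight of ten keep; and the order stands: the lower barrier is the difluoromethyl member's in electronic energy and in free energy.

How often such an estimate holds was counted on some computed cases of the class; for further cases it may hold less often.

Oxidised sulfur needs a larger basis than def2-SVP. Outside that comparison, on the same geometries, the more reliable ωB97M-V/def2-TZVP gives electronic barriers of 21.7 kcal/mol for the difluoromethyl member and 23.0 kcal/mol for the formyl member. In free energy, by the same corrections as above, they become 38.1 kcal/mol for the difluoromethyl member and 38.7 kcal/mol for the formyl member, so there the two barriers are too close to rank.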